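`[CH2:3]=[O+:8][O-:1].Fc1ccccc1C[OH:9]>>Fc1ccccc1C[O:9][CH2:3][O:8][OH:1]`

`[CH2:3]=[O+:8][O-:1].COC(C[OH:9])OC>>COC(C[O:9][CH2:3][O:8][OH:1])OC`

One class holds both reactions shown: taken from left to right as drawn, either one is an addition of the O-H bond of a single water or alcohol molecule across a carbonyl oxide, computed in the gas phase.

Both reactions have the same left-hand partner, the carbonyl oxide: its methylene carbon C3 is double-bonded to O8, which bears the positive charge, and O8 is bonded to O1, which bears the negative charge. Beside it stands an alcohol, with its hydroxyl hydrogen H9 on O9. The right-hand side of each reaction is one neutral molecule, a hydroperoxide in which the chain runs from O9 through C3 and O8 to O1, with H9 at its end. The right-hand side has two bonds that the left-hand side lacks: C3-O9 forms and O1-H9 forms. O9-H9 is lost, and C3-O8 drops to a single bond. The two formal charges are gone. The one changed group is the substituent on the methylene carbon that carries O9. In the 2-fluorophenyl member it is a benzene ring with fluorine on the ring carbon next to the point of attachment; in the dimethoxymethyl member it is a carbon bearing one hydrogen and two methoxy groups. On both sides of both reactions this group stands on that methylene carbon, one atom away from O9, and on none of the atoms whose bonds change.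

The four reaction energies are electronic energies, computed at B3LYP-D3(BJ)/def2-SVP; which member has the lower, that is the more negative, reaction energy is said only for differences above 1.0 kcal/mol; a reaction energy is, for both members, the difference between the separate, relaxed molecules of the two sides, left-hand side subtracted from right-hand side; structures are not part of the comparison: reactants and products are the gas-phase ones in both media.

In the gas phase, -55.8 kcal/mol is computed as the reaction energy of the 2-fluorophenyl member, -59.1 kcal/mol as that of the dimethoxymethyl member; the two differ by 3.3 kcal/mol, with the dimethoxymethyl member the lower.

The reaction energies in a conductor-like polarizable continuum model of acetonitrile are -49.2 kcal/mol (the 2-fluorophenyl member) and -53.0 kcal/mol (the dimethoxymethyl member), so that the dimethoxymethyl member lies 3.8 kcal/mol lower.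

The difference, the dimethoxymethyl member's reaction energy less the 2-fluorophenyl member's, is what a formal exchange would cost or give: the dimethoxymethyl member's reaction forwards together with the 2-fluorophenyl member's backwards.

Between the gas phase and the conductor-like model of acetonitrile the shifts in reaction energy are +6.6 kcal/mol for the 2-fluorophenyl member, +6.1 kcal/mol for the dimethoxymethyl member; with its sign, the difference is -3.3 kcal/mol before and -3.8 kcal/mol after the change, 0.5 kcal/mol apart.

The count for this class covers 132 pairs built from 95 reactions: this change of medium shifts a reaction energy by 6.8 kcal/mol and the difference within a pair by 0.6 kcal/mol, median sizes; in eight pairs out of ten the difference changes by at most 1.6 kcal/mol; of 87 pairs with a lower member in the gas phase, that member is still the lower in the conductor-like model of acetonitrile in 79, the other one in none, and the call is too close in 8; this pair was itself counted.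

Looking ahead to the next pair of this class, no correction is applied: the difference in the gas phase is taken over in the conductor-like model of acetonitrile, and eight times out of ten that misses by 1.6 kcal/mol or less; the lower member stays the lower in 79 of 87 pairs that can be ranked; the 0.6 kcal/mol of a difference compares with 6.8 kcal/mol for a reaction energy on its own: at least double; the counts compare one setting with the other and give no verdict on the continuum model.

Held against that rule, this pair's difference changes by 0.5 kcal/mol, within the rule's 1.6 kcal/mol; the ranking is the same both times: the dimethoxymethyl member lies lower in the gas phase and in the conductor-like model of acetonitrile.

How often such an estimate holds was counted on some computed cases of the class; for further cases it may hold less often.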